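How high is the barrier when this four-membered ring ketone opens to the E-alkene, and how high when it opens to the Z-alkene?

Let's take it from the drawings. The E-alkene path is `O=[C:7]1[CH:9]=[C:1](c2ccccc2)[C@@H:3]1c1ccoc1>>O=[C:7]=[CH:9]/[C:1](c1ccccc1)=[CH:3]\c1ccoc1`, and the Z-alkene path is `O=[C:7]1[CH:9]=[C:1](c2ccccc2)[C@H:3]1c1ccoc1>>O=[C:7]=[CH:9]/[C:1](c1ccccc1)=[CH:3]/c1ccoc1`. The atoms carry the same labels in both, and the two reactants differ in the stereo mark at C3 alone. They are mirror images, and either enantiomer can take either path. Read around the ring: C7 carries the carbonyl oxygen, C9 carries a hydrogen and has a double bond to C1, C1 carries the phenyl group, and C3 carries a hydrogen and the furan ring and is bonded to C7.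

Now the changes, which are the same on both paths. C7-C3 breaks. C7-C9 rises to a double bond, so C7 ends up with double bonds to its oxygen and to C9. C1-C3 rises to a double bond, and C9-C1 drops to a single bond. The four-membered ring is gone in both products, and an open chain remains.

The same bonds change, then, and the fork lies in the C1-C3 double bond of the product. C3 bears the furan ring and a hydrogen, C1 bears the phenyl group and the chain to C9, and each path goes by the name of the alkene it gives, E-alkene or Z-alkene.

That leaves three open questions. How far has C7-C3 come at each transition state? What barrier does each path have? What else can we say about the two transition states, side by side?

A word on the measure for the first question: bond orders are Wiberg bond orders in the IAO basis, at B3LYP-D3(BJ)/def2-SVP. Now walk along each path in turn. C7-C3 stands at 59% of its change in bond order at the E-alkene transition state, and C7-C3 stands at 58% of its change in bond order at the Z-alkene transition state.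

Next comes the height of each saddle point. From here on, energies are given in electronic energy at ωB97M-V/def2-TZVP//B3LYP-D3(BJ)/def2-SVP in the gas phase, unless something else is named, and a barrier is counted from the reactant at its lowest located minimum. Put the two paths next to each other: from the Z-alkene path to the E-alkene path the barrier in electronic energy above the reactant at its lowest located minimum at ωB97M-V/def2-TZVP//B3LYP-D3(BJ)/def2-SVP in the gas phase goes up by 4.7 kcal/mol, from 24.8 kcal/mol to 29.5 kcal/mol. With both barriers in place, the Z-alkene path is favoured over the E-alkene path, of the paths computed.

What can be said of the two transition states? Start with their place along the path: the transition state is central in both paths. Then take the breaking bond once more, with the two paths in one view: the share of its change in bond order that C7-C3 has made at the Z-alkene transition state, 58%, and that at the E-alkene transition state, 59%, are about the same.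

And what of the energies of the two products relative to their reactants? The reaction energy in electronic energy between the separate, relaxed molecules of the two sides at ωB97M-V/def2-TZVP//B3LYP-D3(BJ)/def2-SVP in the gas phase on the Z-alkene path, 0.2 kcal/mol, and that on the E-alkene path, 0.3 kcal/mol, are about the same.

Finally, the method that gave the geometries has its own pair of barriers, for you to set beside the first pair: the barrier in electronic energy above the reactant at its lowest located minimum at B3LYP-D3(BJ)/def2-SVP in the gas phase on the Z-alkene path, 20.5 kcal/mol, is lower than that on the E-alkene path, 25.6 kcal/mol.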